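Notes to self on the ring closure of `CC(=O)C(=O)CC(O)O` to `CC1(O)C(=O)CC1(O)O`, labelled as `C[C:7](C(=O)C[CH:1](O)O)=[O:9]>>C[C:7]1([OH:9])C(=O)C[C:1]1(O)O`.

The forecaster thought of this at once as a hydrogen moving from a saturated carbon to a ketone oxygen while the carbon that gives it up closes onto the carbonyl carbon. It reasoned that both events would happen in one cyclic arrangement. The forecaster argued that making a small carbon ring from an open chain should be costly. It thought that a hydrogen shift from carbon to oxygen should be costly as well, since no catalyst or solvent would help the hydrogen across. The forecaster reasoned that the two hydroxyl groups on C1 would support positive character growing there and should bring the barrier down somewhat. In the forecaster's view the electrophilic C7 would help too. On the geometry, the forecaster expected the carbon-carbon bond to be the demanding part. It reasoned that the saddle point should therefore lie toward the product side, with C1-H1 stretched beyond its normal length and C1-C7 already rather short.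

What the drawn structures say, before any numbers. C1 carries two hydroxyl groups and H1. C7 carries the methyl group and the double bond to O9. Between C1 and C7 lie a methylene carbon and the second carbonyl carbon, so joining C1 to C7 closes a carbon ring of four atoms in the product. C1-C7 forms, O9-H1 forms, and C1-H1 breaks. In the drawing C7-O9 drops to a single bond. The reacting atoms C1, H1, O9 and C7 form a ring of four atoms at the transition state.

Geometry comes next, starting with the carbon-carbon contact. The optimised saddle point has C1-C7 measuring 2.10 Å at the transition state. On that distance, the forecast of 2.10 Å for C1-C7 came out exactly right, which counts as a hit. For reference, the closed ring ends up with C1-C7 measuring 1.57 Å at the product end of the path.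

Now the bond to hydrogen that is given up. It starts as C1-H1 measuring 1.10 Å at the reactant end of the path, and the saddle point shows C1-H1 measuring 1.56 Å at the transition state. The forecast of 1.35 Å for C1-H1 came out 0.21 Å too short. The hydrogen's other contact is O9-H1 measuring 1.28 Å. The vibration that carries the system over the top is a single imaginary frequency of 2088i cm-1. Within it, of the stretching of the three forming and breaking bonds in the imaginary mode, C1-H1 makes up 56%, and of the stretching of the three forming and breaking bonds in the imaginary mode, O9-H1 makes up 44%. As for the ring-closing contact, of the stretching of the three forming and breaking bonds in the imaginary mode, C1-C7 makes up 0%.

Energy is the next question. The convention for these notes: barriers are counted from the minimum at the reactant end of the path; unless something else is named they are given in electronic energy, in the gas phase, at ωB97M-V/def2-TZVP//B3LYP-D3(BJ)/def2-SVP. The climb comes out as a 93.4 kcal/mol barrier in electronic energy above the minimum at the reactant end of the path at ωB97M-V/def2-TZVP//B3LYP-D3(BJ)/def2-SVP in the gas phase. Against that number, the blind forecast of 45.0 kcal/mol for the barrier in electronic energy above the minimum at the reactant end of the path at ωB97M-V/def2-TZVP//B3LYP-D3(BJ)/def2-SVP in the gas phase came out 48.4 kcal/mol too low. The two end points are separated by an 8.7 kcal/mol reaction energy in electronic energy between the minima at the two ends of the path at ωB97M-V/def2-TZVP//B3LYP-D3(BJ)/def2-SVP in the gas phase.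

Last question: where along the change does the saddle point sit? A note on definitions: the charges are IAO charges and the bond orders are of Wiberg's kind, in the IAO basis, at B3LYP-D3(BJ)/def2-SVP. Bond by bond, C1-H1 stands at 79% of its change in bond order at the transition state, while C1-C7 stands at 38% of its change in bond order. For the new bond to oxygen, O9-H1 stands at 34% of its change in bond order. The carbonyl bond appears as C7-O9 with a bond order of 1.11. Averaging is done for me: on average the three forming and breaking bonds stand at 50% of their change in bond order. The blind forecast that the transition state would be late does not hold: the saddle point is central.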